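We have two partners on the board, so let us read them as drawn. In `CC(C)c1cccc[n:7]1` the ring nitrogen N7 has an isopropyl group on the ring carbon next to it. In `C=C[CH2:3][Br:9]` the carbon C3 carries the bromine Br9 and stands next to a carbon-carbon double bond. Written out as one step, we have `CC(C)c1cccc[n:7]1.C=C[CH2:3][Br:9]>>C=C[CH2:3][n+:7]1ccccc1C(C)C.[Br-:9]`. As drawn, from left to right, this step is a Menshutkin-type alkylation of an azine at nitrogen by an alkyl halide. The new bond is N7-C3, and C3-Br9 breaks. On the right N7 carries a formal positive charge, and Br9 stands alone as bromide.

Here is what one would expect from these structures. The forecaster reasoned that the double bond next to C3 would ease the attack by N7. It expected the isopropyl group beside N7 to hinder that attack. The forecaster argued that making an ion pair from two neutral partners should cost energy. The forecaster judged that the barrier would come from the balance of these three effects. The forecaster pictured a single transition state with no intermediate and a path in one stage. It concluded that this transition state would be central. The forecaster inferred that C3-Br9 would change before N7-C3 given a heavy and polarizable leaving group.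

Now we turn to the calculation and walk the path from the reactant end. The level is B3LYP-D3(BJ)/ma-def2-SVP (with p functions on hydrogen) in a conductor-like polarizable continuum model of acetonitrile and the energies are given in electronic energy, unless something else is named; a barrier is counted from the complex of the two partners; the geometries were optimised in that medium too. Bond orders are Wiberg bond orders in the IAO basis.

We keep our eyes on C3 and its partners N7 and Br9: at 3% of the stretch of the path in which the bonds change the electronic energy at B3LYP-D3(BJ)/ma-def2-SVP (with p functions on hydrogen) in a conductor-like polarizable continuum model of acetonitrile is 4.8 kcal/mol above the complex of the two partners, with N7-C3 at 2.80 Å (bond order 0.03), C3-Br9 at 2.11 Å (0.84).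

Where does the transition state lie? The transition state lies at 43% of the stretch of the path in which the bonds change. The blind forecast that the transition state would be central holds: judged by how far the bond changes have come at the transition state, 41% on average (under 40% early, over 60% late), the transition state is central; the per cent of the stretch says where it lies on the way, which is another measure.

How many stages does the path run in? The blind forecast that the path would run in one stage holds: the path runs in one stage.

For the height of the climb, the calculation gives a barrier of 18.6 kcal/mol in electronic energy above the complex of the two partners at ωB97M-V/def2-TZVP//B3LYP-D3(BJ)/ma-def2-SVP (with p functions on hydrogen) in a conductor-like polarizable continuum model of acetonitrile. Beside it stands a barrier of 11.3 kcal/mol in electronic energy above the complex of the two partners at B3LYP-D3(BJ)/ma-def2-SVP (with p functions on hydrogen) in a conductor-like polarizable continuum model of acetonitrile. The blind forecast of 22.0 kcal/mol for the barrier in electronic energy above the complex of the two partners at B3LYP-D3(BJ)/ma-def2-SVP (with p functions on hydrogen) in a conductor-like polarizable continuum model of acetonitrile lies 10.7 kcal/mol over the calculated value.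

The sequence of the two bond changes is the remaining matter: the blind forecast that C3-Br9 would change before N7-C3 along the path has the numbers leaning for it: they put C3-Br9 ahead, though not by enough on every measure for a firm call.

Next we look at N7-C3 and C3-Br9 again: at 49% of the stretch of the path in which the bonds change the electronic energy at B3LYP-D3(BJ)/ma-def2-SVP (with p functions on hydrogen) in a conductor-like polarizable continuum model of acetonitrile is 11.1 kcal/mol above the complex of the two partners, with N7-C3 at 2.28 Å (bond order 0.29), C3-Br9 at 2.65 Å (0.33). The point at 49% of that stretch is not the path's end: its energy stands 32.4 kcal/mol above the minimum at the product end of the path. The step comes out with a -21.3 kcal/mol reaction energy in electronic energy between the minima at the two ends of the path at B3LYP-D3(BJ)/ma-def2-SVP (with p functions on hydrogen) in a conductor-like polarizable continuum model of acetonitrile. At this level and in this medium, the forecaster's expectation that making the ion pair would cost energy does not hold for the step as a whole.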